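How high is the barrier for this step, and what does its transition state look like: `c1cncc(-[c:3]2[c:12]([O:5][CH2:7][CH:2]=[CH2:10])[cH:1]c[cH:9][cH:4]2)c1>>C1=[CH:1][C:12](=[O:5])[C@@:3](c2cccnc2)([CH2:10][CH:2]=[CH2:7])[CH:4]=[CH:9]1`?

The forecaster reasoned that C3 already carried the pyridyl group, so the ring could not recover by losing a proton.

The step drawn here, read from left to right, is a Claisen-type [3,3]-sigmatropic rearrangement of an allyl vinyl or allyl aryl ether, sulfide or amine.

Let us read the drawing slowly, as you would at your desk. On the left, O5 joins the benzene ring at C12 and carries the allyl chain through C7, with C2 and C10 as the ends of its double bond. C3 is the ring carbon next to C12, and it bears the pyridyl ring. On the right, C3 is a quaternary carbon holding the pyridyl ring and the allyl chain, which is now attached through C10, and C12 is a carbonyl carbon in a six-membered ring. So O5-C7 breaks and C3-C10 forms. C12-O5 rises to a double bond, C7-C2 rises to a double bond, and C2-C10 drops to a single bond.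

Now the forecaster's thinking about the substituent. The forecaster expected the pyridyl group to push the forming C3-C10 distance outward and to raise the barrier modestly. The forecaster thought the pyridyl ring would pull a little density out of the benzene ring, and that this would nudge the barrier up again. The forecaster assumed that the carbon-oxygen bond would be substantially stretched at the transition state. The forecaster judged that the forming C3-C10 distance would be a bit longer than the breaking O5-C7 distance. The forecaster concluded that bond breaking and bond making would be balanced at the transition state, and that this would make it central.

Now take the calculation, beginning at the saddle point itself, which has a single imaginary frequency of 283i cm-1. There the six atoms of the ring in which the bonds form and break lie roughly as in the chair form of cyclohexane. Let us look at the two main bonds one at a time. The bond that forms has C3-C10 measuring 1.58 Å at the product end of the path and C3-C10 measuring 2.26 Å at the transition state. The forecast of 2.28 Å for C3-C10 is 0.02 Å longer than the calculated value and counts as a hit. The bond that breaks starts from O5-C7 measuring 1.43 Å at the reactant end of the path and stands at O5-C7 measuring 2.28 Å at the transition state. The forecast of 2.12 Å for O5-C7 is 0.16 Å shorter than the calculated value.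

The next question is how far each bond has travelled, and for that you need one convention: the charges are IAO charges and the bond orders are of Wiberg's kind, in the IAO basis, at B3LYP-D3(BJ)/def2-SVP. The saddle point has C3-C10 with a bond order of 0.33 at the transition state and O5-C7 with a bond order of 0.21. Three more bonds of the ring appear as C12-O5 with a bond order of 1.49, C7-C2 with a bond order of 1.58 and C2-C10 with a bond order of 1.39. Expressed as progress, C3-C10 has made 37% of its change in bond order. For the bond that breaks, O5-C7 has made 77% of its change in bond order. So bond breaking runs ahead of bond making, rather than being balanced with it as the forecaster had expected. On average the two forming and breaking bonds stand at 57% of their change in bond order. On the overall position of the saddle point: the blind forecast that the transition state would be central holds: the transition state is central. Along the path the bonds change in one stage, and along the path O5-C7 changes before C3-C10.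

The two ends of the breaking bond are worth a glance as well. The oxygen end has a charge of -0.37 e on O5 at the reactant end of the path next to a charge of -0.47 e on O5 at the transition state. The carbon end has a charge of -0.04 e on C7 at the reactant end of the path next to a charge of -0.16 e on C7 at the transition state.

That leaves your opening question, the height of the climb. Energies are given in electronic energy at PBE0-D3(BJ)/def2-TZVP//B3LYP-D3(BJ)/def2-SVP in the gas phase, unless something else is named, and a barrier is counted from the reactant at its lowest located minimum. In the calculation, with the saddle point and the minima on both sides kept as optimised at B3LYP-D3(BJ)/def2-SVP, the barrier in electronic energy above the reactant at its lowest located minimum in the gas phase comes to 33.9 kcal/mol at B3LYP-D3(BJ)/def2-SVP, 38.3 kcal/mol at B3LYP/6-31G(d), 37.8 kcal/mol at PBE0-D3(BJ)/def2-SVP, 41.0 kcal/mol at ωB97X-D/def2-TZVP and 36.7 kcal/mol at PBE0-D3(BJ)/def2-TZVP. The blind forecast of 33.0 kcal/mol for the barrier in electronic energy above the reactant at its lowest located minimum at PBE0-D3(BJ)/def2-TZVP//B3LYP-D3(BJ)/def2-SVP in the gas phase lies 3.7 kcal/mol under the calculated value.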